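Look first at what sits where in the two molecules as drawn. In `C=C[N:6]=[N+:9]=[N-:7]` the vinyl group sits on N6, N9 stands in the middle of the azide chain, and N7 at its terminus bears nothing at all. In `FC[C:4]#[CH:5]` the fluoromethyl group sits on C4, while C5, the other carbon of the triple bond, carries a hydrogen. So each partner has one substituted end and one bare end. What can you do with that? You can join the ends in two ways, and each way closes a ring.

Take one way: `C=C[N:6]=[N+:9]=[N-:7].FC[C:4]#[CH:5]>>C=C[n:6]1[n:9][n:7][c:4](CF)[cH:5]1`. Here N6-C5 forms and N7-C4 forms. The substituted carbon bonds to the terminal nitrogen, and in the product, `C=C[n:6]1[cH:5][c:4](CF)[n:7][n:9]1`, the fluoromethyl group stands beside N7 while the vinyl group on N6 stands beside the hydrogen on C5. The other way is `C=C[N:6]=[N+:9]=[N-:7].FC[C:4]#[CH:5]>>C=C[n:6]1[n:9][n:7][cH:5][c:4]1CF`. Now N6-C4 forms and N7-C5 forms. The substituted carbon bonds to the substituted nitrogen, and the product, `C=C[n:6]1[n:9][n:7][cH:5][c:4]1CF`, has the fluoromethyl group on C4 right next to the vinyl group on N6. Both products carry a five-membered triazole ring.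

What would you guess from these drawings alone? The forecaster reasoned that joining C4 to N6 would force the fluoromethyl and vinyl groups toward each other across the forming bond. It reasoned that the other join would keep the two groups apart. The forecaster argued that the fluoromethyl group would draw electrons through its bonds and leave the alkyne mildly electron-poor. The forecaster reasoned that the azide's filled orbital should then meet the alkyne's empty orbital, with the azide's nucleophilic character on N7 (a mistake, since an azide's nucleophilic end is the substituted nitrogen, here N6) and the larger lobe of the empty orbital on C4. On that mistaken premise, it judged that pairing N7 with C4 and N6 with C5 should suit both orbitals and charges, though this push would be the weaker of the two arguments. The forecaster expected that the substituted carbon at terminal nitrogen path would have the lower barrier.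

Here the level is ωB97M-V/def2-TZVP//B3LYP-D3(BJ)/def2-SVP in the gas phase, energies are told in electronic energy and a barrier is measured from the separated molecules, save where something else is named. On the two barriers, the blind forecast that the substituted carbon at terminal nitrogen path would have the lower barrier does not hold: the barrier in electronic energy above the separated molecules at ωB97M-V/def2-TZVP//B3LYP-D3(BJ)/def2-SVP in the gas phase on the substituted carbon at substituted nitrogen path, 19.0 kcal/mol, and that on the substituted carbon at terminal nitrogen path, 18.4 kcal/mol, are about the same. Set side by side, the barrier in electronic energy above the separated molecules at ωB97M-V/def2-TZVP//B3LYP-D3(BJ)/def2-SVP in the gas phase of the substituted carbon at terminal nitrogen path and that of the substituted carbon at substituted nitrogen path lie 0.6 kcal/mol apart, which counts as about the same. The substituted carbon at terminal nitrogen path and the substituted carbon at substituted nitrogen path lie too close to name a winner.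

What do the two saddle points look like? Begin with the substituted carbon at terminal nitrogen path. The optimised structure has N6-C5 at 2.19 Å and N7-C4 at 2.19 Å at the transition state of the substituted carbon at terminal nitrogen path. One convention before you go on: bond orders are Wiberg bond orders in the IAO basis, at B3LYP-D3(BJ)/def2-SVP. How far have the two new bonds of this path come? N6-C5 stands at 22% of its change in bond order at the transition state of the substituted carbon at terminal nitrogen path, and N7-C4 stands at 21% of its change in bond order. At the transition state of the substituted carbon at terminal nitrogen path, N6-C5 and N7-C4 are about equally far along.

Turn now to the substituted carbon at substituted nitrogen path, where the partners meet the other way round. N6-C4 at the transition state of the substituted carbon at substituted nitrogen path, 2.23 Å, is longer than N7-C5, 2.09 Å. And the progress of these two bonds? N6-C4 stands at 20% of its change in bond order at the transition state of the substituted carbon at substituted nitrogen path, and N7-C5 stands at 25% of its change in bond order. Where on the path do the two saddle points stand? The transition state is early in both paths.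

Now go back to the barriers, this time at the level that supplied the geometries. The barrier in electronic energy above the separated molecules at B3LYP-D3(BJ)/def2-SVP in the gas phase on the substituted carbon at substituted nitrogen path, 12.7 kcal/mol, and that on the substituted carbon at terminal nitrogen path, 12.2 kcal/mol, are about the same.

What remains is the energy of the whole change, from the two partners to the ring. The calculation arrives at a reaction energy of -74.4 kcal/mol in electronic energy between the separate, relaxed molecules of the two sides at ωB97M-V/def2-TZVP//B3LYP-D3(BJ)/def2-SVP in the gas phase on the substituted carbon at terminal nitrogen path. Beside it stands a reaction energy of -73.4 kcal/mol in electronic energy between the separate, relaxed molecules of the two sides at ωB97M-V/def2-TZVP//B3LYP-D3(BJ)/def2-SVP in the gas phase on the substituted carbon at substituted nitrogen path.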